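The forecaster saw the drawn structures and the bonds that change, and it saw no number from the calculation. The step, drawn with labels, is `Fc1cccc([N:1]=[N+:4]=[N-:3])c1.C[C:9](C)=[CH:7]OC(F)(F)F>>C[C:9]1(C)[N:3]=[N:4][N:1](c2cccc(F)c2)[C@@H:7]1OC(F)(F)F`.

As drawn, from left to right, this step is a 1,3-dipolar cycloaddition of an azide to an alkene.

Partner A is `[N-:3]=[N+:4]=[N:1]c1cccc(F)c1`, which bears N1, N3 and N4, and partner B is `C[C:9](C)=[CH:7]OC(F)(F)F`, which bears C7 and C9.

Reading the drawing, N1 carries the fluorinated benzene ring, N3 is the far end of the azide chain, and N4 sits between them. C7 carries a hydrogen and the oxygen of the trifluoromethoxy group, while C9 carries two methyl groups. Two bonds form, N1-C7 and N3-C9, and the C7-C9 and N1-N4 double bonds drop to single bonds. The product has a five-membered ring made of N1, N4, N3, C9 and C7.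

From these structures the forecaster reasoned that the oxygen lone pair would push density into the double bond and enlarge the coefficient on C9. The two methyl groups on C9 should add further donation. The aryl group should lower the acceptor level of the azide, and N3 should carry the larger acceptor coefficient. The forecaster concluded that the strongest bonding interaction would lie between N3 and C9, and that N3-C9 would be the shorter of the two forming bonds. The forecaster argued that the trifluoromethyl group on the oxygen would weaken the donation, and that the methyl groups on C9 would keep N3 from closing too tightly. Both forming bonds should then stay moderately unequal in length.

The same features were expected to pull on the barrier. The forecaster judged that the donation from the oxygen would help, that the trifluoromethyl group would blunt this help, and that the methyl groups would add cost in the approach to C9. The forecaster pictured both forming bonds still above their final lengths, with the azide already bent and the double bond of partner B pyramidalizing. The forecaster concluded that the transition state would be central.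

Now the calculation. What follows is electronic energy with zero-point energy at ωB97M-V/def2-TZVP on geometries from B3LYP-D3(BJ)/def2-SVP in the gas phase, with each barrier counted from the separated molecules, wherever nothing else is named.

The path has a single stage. The calculation opens with a barrier that comes to 15.3 kcal/mol in electronic energy above the separated molecules at B3LYP-D3(BJ)/def2-SVP in the gas phase. Next to it stands a barrier that comes to 22.5 kcal/mol in electronic energy with zero-point energy above the separated molecules at ωB97M-V/def2-TZVP//B3LYP-D3(BJ)/def2-SVP in the gas phase. The blind forecast of 22.5 kcal/mol for the barrier in electronic energy with zero-point energy above the separated molecules at ωB97M-V/def2-TZVP//B3LYP-D3(BJ)/def2-SVP in the gas phase turned out exactly right, which counts as a hit. The product side of the step comes out with a reaction energy of -30.4 kcal/mol in electronic energy with zero-point energy between the separate, relaxed molecules of the two sides at ωB97M-V/def2-TZVP//B3LYP-D3(BJ)/def2-SVP in the gas phase.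

What does it cost to bring each partner into its shape at the saddle point? The electronic distortion energy of partner A at B3LYP-D3(BJ)/def2-SVP in the gas phase, 23.8 kcal/mol, is larger than that of partner B, 10.9 kcal/mol. Facing those costs stands an electronic interaction energy of -19.3 kcal/mol between the two distorted partners at the transition state at B3LYP-D3(BJ)/def2-SVP in the gas phase. Which pair of frontier orbitals sits closer? The gap from the HOMO of partner A to the LUMO of partner B at B3LYP-D3(BJ)/def2-SVP, 6.8 eV, is larger than the gap from the HOMO of partner B to the LUMO of partner A at B3LYP-D3(BJ)/def2-SVP, 5.5 eV.

Next, the geometry of the two new bonds. The optimised structure has an N1-C7 distance of 2.19 Å at the transition state. The forecast of 2.32 Å for N1-C7 turned out 0.13 Å too long, which counts as a hit. The second new bond comes in with an N3-C9 distance of 2.09 Å. The forecast of 2.18 Å for N3-C9 turned out 0.09 Å too long, which counts as a hit. For scale, the ring in its finished form has an N1-C7 distance of 1.43 Å at the product end of the path and an N3-C9 distance of 1.49 Å.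

How far have the electrons moved by then? The bond orders are of Wiberg's kind, in the IAO basis and the charges are IAO charges, at B3LYP-D3(BJ)/def2-SVP. Partner A has taken up 0.10 e of charge at the transition state, and partner B has given up 0.10 e of charge at the transition state. Among the single atoms, the computed values include -0.25 e on N1 at the reactant end of the path and -0.19 e on N1 at the transition state. The carbon partner of that atom shows -0.01 e on C7 at the reactant end of the path and 0.06 e on C7 at the transition state.

Then the bonds themselves. The saddle point carries an N1-C7 bond order of 0.30 and an N3-C9 bond order of 0.37. The bonds of the starting molecules stand at an N1-N4 bond order of 1.37, an N3-N4 bond order of 2.08 and a C7-C9 bond order of 1.45. The pair of forming bonds has a synchronicity of 0.87 at the transition state. N1-C7 has made 30% of its change in bond order at the transition state, and N3-C9 has made 38% of its change in bond order. On average the two forming bonds stand at 34% of their change in bond order. The blind forecast that the transition state would be central does not hold: the saddle point is early.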